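Start at the reactant end of the path, with the two partners as drawn: the diazo ester `COC(=O)[CH:5]=[N+:8]=[N-:6]` and the alkyne `C[C:9]#[C:1]C1CCC1`. Drawn in full, the step is `COC(=O)[CH:5]=[N+:8]=[N-:6].C[C:9]#[C:1]C1CCC1>>COC(=O)[C@@H:5]1[N:8]=[N:6][C:9](C)=[C:1]1C1CCC1`. The step drawn here, read from left to right, is a 1,3-dipolar cycloaddition of a diazo compound to an alkyne.

Read the diazo ester from the left. C5 carries the ester group and one hydrogen. It is doubly bonded to N8, and N8 is doubly bonded to the end nitrogen N6. As drawn, N8 bears a formal plus charge and N6 a formal minus charge. In the alkyne, C9 and C1 are tied by the triple bond. C9 carries a methyl group and C1 a cyclobutyl ring of four carbons.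

Now read the right-hand side. Two bonds form: C5-C1 is a new bond and N6-C9 is a new bond. That closes a ring of five atoms, running C5, N8, N6, C9, C1. In that ring C5-N8 drops to a single bond, and C1-C9 is drawn as a double bond, with the methyl group and the cyclobutyl ring still on their old carbons. C5 keeps its ester group and its hydrogen.

Two conventions for the rest of the way. Unless something else is named, an energy here is an electronic energy at B3LYP-D3(BJ)/def2-SVP in the gas phase and a barrier is counted from the complex of the two partners. By bond order is meant the Wiberg bond order in the IAO basis, by charge the IAO charge.

How far apart are C5 and C1, and N6 and C9, at the start of the stretch in which the bonds change? 1% of the way along the stretch of the path in which the bonds change, the electronic energy at B3LYP-D3(BJ)/def2-SVP in the gas phase lies 15.3 kcal/mol above the complex of the two partners; C5-C1 measures 2.62 Å (bond order 0.05), N6-C9 measures 2.56 Å (0.05).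

How high is the barrier? The calculation gives a 24.3 kcal/mol barrier above the complex of the two partners, in electronic energy at B3LYP-D3(BJ)/def2-SVP in the gas phase. The climb also comes out as a 26.2 kcal/mol barrier above the complex of the two partners, in electronic energy at ωB97M-V/def2-TZVP//B3LYP-D3(BJ)/def2-SVP in the gas phase.

Where does the transition state lie? 34% of the stretch of the path in which the bonds change lies before the transition state. Early or late is judged here by the bond orders: on average the two forming bonds have come 29% of their way at the transition state (early under 40%, late over 60%), which makes it early; the place on the way, in per cent of the stretch, is a second measure. Along the path the bonds change in one stage.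

The transition state is s-trans: the non-reacting carbonyl group on C5 has its oxygen on the side of its bond to C5 away from the double bond C5-N8. The reacting atoms form a ring of five atoms there.

What do C5-C1 and N6-C9 look like on the far side of the transition state? 77% of the way along the stretch of the path in which the bonds change, the electronic energy at B3LYP-D3(BJ)/def2-SVP in the gas phase lies 2.8 kcal/mol below the complex of the two partners; C5-C1 measures 1.78 Å (bond order 0.82), N6-C9 measures 1.78 Å (0.81). The path goes on beyond the point at 77% of that stretch: the energy there is still 33.0 kcal/mol above the minimum at the product end of the path. The step comes with a -35.8 kcal/mol reaction energy between the minima at the two ends of the path, in electronic energy at B3LYP-D3(BJ)/def2-SVP in the gas phase.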